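`CC(C)(C)OC(=O)[C@H:6]([C:1]#[CH:7])[O:2][CH:4]=[CH2:9]`

A ring of six atoms, C6, O2, C4, C9, C7 and C1 in that order, is what the reacting atoms form at the saddle point of the step `CC(C)(C)OC(=O)[C@H:6]([C:1]#[CH:7])[O:2][CH:4]=[CH2:9]>>CC(C)(C)OC(=O)[CH:6]=[C:1]=[CH:7][CH2:9][CH:4]=[O:2]`. The step drawn here, read from left to right, is a propargyl Claisen-type [3,3]-sigmatropic rearrangement to an allene.

The reactant is one open-chain molecule. C6 is a stereocentre, drawn with one configuration, and it carries four different substituents: a hydrogen, the tert-butyl ester group, the alkyne carbon C1 and the ether oxygen O2. The alkyne is terminal: C1 is joined by a triple bond to C7, and C7 carries one hydrogen. O2 links C6 to a vinyl group, in which C4 carries one hydrogen and is joined by a double bond to C9, a methylene end. The chain of reacting atoms thus runs from C7 through C1, C6, O2 and C4 to C9, and its two ends carry hydrogens alone.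

Six bonds change. One bond forms and one breaks, and the other four change in order. C9-C7 forms, a new carbon-carbon bond between the alkyne terminus and the methylene end of the vinyl group. O2-C6 breaks, and the oxygen comes away from the carbon that bears the ester group. C4-O2 rises to a double bond, so O2 ends up as the oxygen of an aldehyde. C9-C4 drops to a single bond. C6-C1 rises to a double bond, and C1-C7 drops from a triple to a double bond.

The product is again one open-chain molecule. C6, C1 and C7 make up an allene with C1 at its centre, and C1 carries no hydrogen or other substituent. C6 keeps its hydrogen and the tert-butyl ester group, so the ester now stands on one end of the allene. C7 keeps its hydrogen and now bears C9, a methylene group between the allene and the aldehyde carbon C4. The product is drawn with no stereocentre.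

Beyond hydrogens, the ester group is the one substituent on the six reacting atoms. Its carbonyl carbon is bonded directly to C6, and the tert-butyl group stands on the ester's single-bonded oxygen, outside the reacting atoms.

Counted from the minimum at the reactant end of the path, the energies are electronic, at B3LYP-D3(BJ)/def2-SVP in the gas phase; how far a bond has come is measured by the share made of its change in Wiberg bond order from end to end of the path. This step's barrier is 24.1 kcal/mol and its reaction energy -29.4 kcal/mol. At the saddle point C9-C7 measures 2.34 Å (bond order 0.27) and O2-C6 measures 1.82 Å (bond order 0.50). There the two forming and breaking bonds have come 37% of their way on the mean; in its class, 120 steps computed alike, the median is 38% and eight of ten lie between 32% and 41%: this step lies inside that span. Halved at the median of their reaction energies, -24.9 kcal/mol, these steps show a median of 37% at the saddle points of the more downhill half and of 40% in the other half: in this class the bonds have come less far at the saddle points of the more downhill steps; this step is of the more downhill half. Three classes computed alike, in the order of their median reaction energies, each with that median and with the median of how far the bonds have come at its saddle points: a 1,3-dipolar cycloaddition of a nitrile imine to an alkene, 273 steps: -56.0 kcal/mol, 23%; this step's class, 120 steps: -24.9 kcal/mol, 38%; a [2+2] cycloreversion of a beta-lactone to a ketene and a carbonyl compound, 143 steps: +25.4 kcal/mol, 62%. A next step of this step's class has 6 points to allow for around the class's median: eight of ten or more of its steps keep within that; less far the more downhill that next step is.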